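The case joins two small molecules, `[CH:8]#[N+:4][CH2-:1]` and `C/[CH:2]=[CH:9]/C=O`, to give `C[C@@H:2]1[CH:8]=[N:4][CH2:1][C@H:9]1C=O`. In the three-atom partner the nitrogen N4 carries a formal positive charge and lies between two carbon ends. One end, C8, bears a single hydrogen and is drawn with a triple bond to N4. The other end, C1, is a methylene carbon with a formal negative charge. In the second partner the reacting atoms are the two carbons of the alkene, which is drawn with its substituents on opposite sides. C2 carries a methyl group, and C9 carries the aldehyde group.

The drawn product shows what has to happen. C8-C2 forms and C1-C9 forms, so a five-membered ring closes. In that ring the methyl-bearing carbon and the aldehyde-bearing carbon are neighbours and both are stereocentres. C2-C9 drops to a single bond. The link between C8 and N4 is drawn as a double bond in the product.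

The drawings leave several matters open. How high is the energy along the way, and from what reference is it counted? Where on the path does the transition state lie? How far has each of the two new bonds come at a given point? Do the bond changes fall into one stage or into several? In the transition state located for this case, the aldehyde carbonyl group is s-trans to the reacting double bond.

Two conventions come ahead of the numbers. For the energies, the level is B3LYP-D3(BJ)/def2-SVP in the gas phase and the energies are given in electronic energy, unless something else is named; a barrier is counted from the complex of the two partners. For the bonding analysis, the bond orders are of Wiberg's kind, in the IAO basis and the charges are IAO charges.

The path is followed from the reactant end, and the quantities to look at are the two carbon-carbon distances between the partners. In the calculation, 2% into the stretch of the path in which the bonds change, the electronic energy at B3LYP-D3(BJ)/def2-SVP in the gas phase stands at 3.4 kcal/mol above the complex of the two partners; C8-C2 is 2.68 Å long (bond order 0.09), C1-C9 is 2.91 Å long (0.04).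

The next matter is the position of the top of the energy profile. According to the computed path, the transition state comes at 30% of the stretch of the path in which the bonds change. The height of that point is a barrier of 6.7 kcal/mol in electronic energy above the complex of the two partners at B3LYP-D3(BJ)/def2-SVP in the gas phase. A single-point treatment on the same geometry yields a barrier of 8.4 kcal/mol in electronic energy above the complex of the two partners at ωB97M-V/def2-TZVP//B3LYP-D3(BJ)/def2-SVP in the gas phase. On its character, judged by how far the bond changes have come, the transition state is early.

Beyond the top, the same two contacts are again the thing to inspect, now near the middle of the stretch. There, 51% into the stretch of the path in which the bonds change, the electronic energy at B3LYP-D3(BJ)/def2-SVP in the gas phase stands at 0.2 kcal/mol above the complex of the two partners; C8-C2 is 1.99 Å long (bond order 0.61), C1-C9 is 2.45 Å long (0.39).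

For each new bond the analysis also marks its own midpoint. By the computed bond orders, C8-C2 is half changed at 44% of the stretch of the path in which the bonds change, and C1-C9 is half changed at 58% of that stretch.

One question from the structures remains, that of the number of stages, and the answer of the calculation is that along the path the bonds change in one stage.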